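`C[C:5](C)=[C:2]=O.C[C:1]#[C:7]c1ccco1`

Two methyl groups sit on C5 of `C[C:5](C)=[C:2]=O`, and C2 next to it carries the oxygen. The partner `C[C:1]#[C:7]c1ccco1` is an alkyne with a methyl group on C1 and a 2-furyl ring on C7. In the second member the alkyne is `C[C:1]#[C:7]COC`: C1 keeps its methyl group and C7 now bears a methoxymethyl group. Everything else is the same in both reactions.

The reaction of the 2-furyl member, with its labels, is `C[C:5](C)=[C:2]=O.C[C:1]#[C:7]c1ccco1>>C[C:5]1(C)[C:2](=O)[C:1](C)=[C:7]1c1ccco1`. C5-C7 forms and C2-C1 forms, the double bond C5-C2 drops to a single bond, and the triple bond C1-C7 becomes a double bond. The product `CC1=C(c2ccco2)C(C)(C)C1=O` is a four-membered ring ketone, and `COCC1=C(C)C(=O)C1(C)C` is its methoxymethyl counterpart. The group that was changed stands directly on an atom that gains a bond.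

From the structures the forecaster reasoned that the 2-furyl ring should pass electron density into the triple bond and spread developing charge over the ring. It reasoned that the ring would also polarise the triple bond and make C7 the nucleophilic end, but it probably mistook the end, as a donor ring on C7 should make the far carbon, C1, the nucleophilic one. It thought the methoxymethyl group would offer no conjugation and would slightly reduce the nucleophilicity of the alkyne. The forecaster expected the 2-furyl member to have the lower barrier and guessed a definite size for the gap.

The level is ωB97M-V/def2-TZVP//B3LYP-D3(BJ)/def2-SVP in the gas phase and the energies are given in electronic energy, unless something else is named; a barrier is counted from the complex of the two partners. The blind forecast that the 2-furyl member would have the lower barrier holds: the barrier in electronic energy above the complex of the two partners at ωB97M-V/def2-TZVP//B3LYP-D3(BJ)/def2-SVP in the gas phase for the methoxymethyl member, 28.1 kcal/mol, is higher than that for the 2-furyl member, 25.0 kcal/mol. Next, the size of the gap: the blind forecast of 4.0 kcal/mol for the gap by which the 2-furyl member would lie below the other, both barriers taken in electronic energy above the complex of the two partners at ωB97M-V/def2-TZVP//B3LYP-D3(BJ)/def2-SVP in the gas phase, came out 0.9 kcal/mol too large, which counts as a hit.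

Set side by side in the calculation, the barrier in electronic energy above the complex of the two partners at ωB97M-V/def2-TZVP//B3LYP-D3(BJ)/def2-SVP in the gas phase of the methoxymethyl member lies 3.1 kcal/mol above that of the 2-furyl member.

What happens at the two transition states? By bond order is meant the Wiberg bond order in the IAO basis, at B3LYP-D3(BJ)/def2-SVP. The changed group stands on C7. The next bond to ask about is C5-C7, the bond that this atom gains. The share of its change in bond order that C5-C7 has made at the transition state of the 2-furyl member, 8%, is smaller than that at the transition state of the methoxymethyl member, 19%.

Then comes the bond at the other end of the alkyne, C2-C1, between the carbon bearing the oxygen and the carbon bearing the methyl group. The share of its change in bond order that C2-C1 has made at the transition state of the methoxymethyl member, 63%, is larger than that at the transition state of the 2-furyl member, 44%.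

Inside each member the two new bonds can be compared. At the transition state of the 2-furyl member, C2-C1 is further along than C5-C7, and at the transition state of the methoxymethyl member, C2-C1 is further along than C5-C7.

For the pair of bonds, the mean share of their change in bond order that the two forming bonds have made at the transition state of the methoxymethyl member, 41%, is larger than that at the transition state of the 2-furyl member, 26%. Evenness is the next question: the synchronicity at the transition state of the 2-furyl member, 0.30, is smaller than that at the transition state of the methoxymethyl member, 0.46. On the position along the path, the transition state of the 2-furyl member is early, and the transition state of the methoxymethyl member is central.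

As for where the step ends, the reaction energy in electronic energy between the minima at the two ends of the path at ωB97M-V/def2-TZVP//B3LYP-D3(BJ)/def2-SVP in the gas phase for the methoxymethyl member, -41.3 kcal/mol, is higher than that for the 2-furyl member, -44.0 kcal/mol.

Does the progress of C5-C7 go along with the barrier in this pair?

In this pair the lower barrier in electronic energy above the complex of the two partners at ωB97M-V/def2-TZVP//B3LYP-D3(BJ)/def2-SVP in the gas phase goes with the smaller share of its change in bond order that C5-C7 has made at the transition state.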